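I start with what the forecaster had in front of it. It could see the structures, the bonds that change, the level and the medium. It could see no number of the calculation.

Here is the reaction as drawn: `C[C:4](C(N)=O)=[O:5].C[CH2:1][CH3:7]>>C[C:4](C(N)=O)([OH:5])[CH:1](C)[CH3:7]`. Partner A is `C[CH2:1][CH3:7]`, which bears C1, C7, H1 and H7, and partner B is `C[C:4](=[O:5])C(N)=O`, which bears C4 and O5.

I read the labels. C1 is the central carbon of partner A and C7 is one of its end carbons, so the two are neighbours. C4 is the carbonyl carbon of partner B. It bears a methyl group and the amide carbon, and O5 is its oxygen. Three bonds form: C1-C4, C7-H1 and H7-O5. Two bonds break: C1-H1 and C7-H7. C4-O5 drops to a single bond. So H1 moves from C1 to C7, H7 moves from C7 to O5, and C1 attaches to C4. At the transition state the reacting atoms form a ring of six atoms: C1, C4, O5, H7, C7 and H1.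

Now the forecaster's line of thought. The forecaster reasoned that C1-H1 and C7-H7 were strong and unpolarised. It argued that C7 would have to take one hydrogen and give up another in the same moment. The forecaster expected the neighbouring amide carbonyl to make C4 a better acceptor. It concluded that this help could not pay for breaking two such bonds at once. It expected a barrier above those of typical hydrogen-transfer steps. The forecaster judged the overall balance of bonds to be roughly neutral or slightly favourable. It concluded that the transition state would sit near the middle of the path. It expected both partial bonds at C7 to be stretched to intermediate lengths. C7-H1 should be somewhat the longer of the two, since H7 would be drawn toward a shorter, stronger developing bond to oxygen.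

I turn to the saddle point. I start at C7 with the former H1. The optimised structure has C7-H1 measuring 1.34 Å at the transition state, on the way to C7-H1 measuring 1.10 Å at the product end of the path. The blind forecast of 1.42 Å for C7-H1 at the transition state was 0.08 Å too long, which counts as a hit.

Then H7, the other hydrogen on C7. The saddle point has C7-H7 measuring 1.19 Å, starting from C7-H7 measuring 1.10 Å at the reactant end of the path. The blind forecast of 1.36 Å for C7-H7 at the transition state was 0.17 Å too long.

Next, the rest of the ring. Here I find C1-C4 measuring 1.81 Å, H7-O5 measuring 1.52 Å and C1-H1 measuring 1.25 Å. C7-H7 at the transition state, 1.19 Å, is shorter than C1-H1, 1.25 Å.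

How far has each bond come? By bond order is meant the Wiberg bond order in the IAO basis, by charge the IAO charge, at B3LYP-D3(BJ)/def2-SVP. C1-C4 stands at 64% of its change in bond order at the transition state, and C1-H1 stands at 52% of its change in bond order. C7-H1 stands at 35% of its change in bond order, and C7-H7 stands at 30% of its change in bond order. H7-O5 stands at 26% of its change in bond order. The several forming and breaking bonds have made 41% of their change in bond order on average. The structure carries a synchronicity of 0.80 at the transition state. The blind forecast that the transition state would be central holds: this is a central transition state. Along the path the bonds change in one stage. Along the path H7-O5 lags behind C1-C4.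

Now the motion across the saddle point. The structure has a single imaginary frequency of 1081i cm-1. Of the stretching of the several forming and breaking bonds in the imaginary mode, C7-H1 makes up 41%.

Then the charge. Partner A has given up 0.41 e of charge at the transition state, and partner B has taken up 0.41 e of charge at the transition state. On O5 I read -0.39 e on O5 at the reactant end of the path and then -0.59 e on O5 at the transition state.

Now energy. The level is ωB97M-V/def2-TZVP//B3LYP-D3(BJ)/def2-SVP in the gas phase and the energies are given in electronic energy, unless something else is named; a barrier is counted from the separated molecules. What does bending each partner into shape cost? For the propane side I get an electronic distortion energy of partner A of 99.6 kcal/mol at B3LYP-D3(BJ)/def2-SVP in the gas phase. The other side comes with an electronic distortion energy of partner B of 26.6 kcal/mol at B3LYP-D3(BJ)/def2-SVP in the gas phase. Against these stands an electronic interaction energy of -40.9 kcal/mol between the two distorted partners at the transition state at B3LYP-D3(BJ)/def2-SVP in the gas phase.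

Last, the height of the saddle point. The barrier in electronic energy above the separated molecules in the gas phase, always with the saddle point and the minima on both sides as optimised at B3LYP-D3(BJ)/def2-SVP, comes to 85.4 kcal/mol at B3LYP-D3(BJ)/def2-SVP, 85.5 kcal/mol at M06-2X/def2-TZVP and 86.4 kcal/mol at ωB97M-V/def2-TZVP. The blind forecast of 85.0 kcal/mol for the barrier in electronic energy above the separated molecules at ωB97M-V/def2-TZVP//B3LYP-D3(BJ)/def2-SVP in the gas phase was 1.4 kcal/mol too low, which counts as a hit.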